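For the step `N(c1nc(c2c(n1)C(C=CC2=O)=O)O)C(=O)c1ccc(-[c:8]2[n:3][n:4][c:11](C)[n:7][n:10]2)cc1.[CH:9](=[CH2:2])OC>>c12c(C(=O)C=CC2=O)nc(nc1O)NC(=O)c1ccc([C@:8]23[N:3]=[N:4][C@:11]([C@@H:9]([CH2:2]2)OC)([N:7]=[N:10]3)C)cc1`, how high is the barrier and how long are the new carbon-carbon bonds at the saddle point?

The substrate carries a six-membered ring of four nitrogens and two carbons. Around this ring the atoms run C11, N4, N3, C8, N10, N7. C11 bears a methyl group, and C8 bears an aryl ring with an amide group in the para position. The methyl vinyl ether has its methoxy group on C9, and C2 is its methylene end. In the product, C8-C2 and C11-C9 form. C2-C9 becomes single. N3-C8, C8-N10, C11-N4 and C11-N7 drop to single bonds, and N4-N3 and N10-N7 rise to double bonds. The reaction is a cycloaddition of an alkene to a tetrazine, as far as the bicycle that still holds nitrogen.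

The forecaster saw the structures, the bonds that change, the method and the questions, and no number. The forecaster reasoned that the oxygen lone pair would make C2 the nucleophilic end of the alkene. The forecaster argued that the para amide group on the aryl ring would withdraw electrons from C8. The forecaster assumed that the methyl group would slightly deactivate C11. The forecaster mistakenly judged C8 to be the more electrophilic ring carbon, whereas a conjugated acceptor on C8 gives that role to the far carbon, C11. The forecaster concluded that C8-C2 should be the tighter contact at the transition state. The forecaster reasoned that C11-C9 should be the looser contact. The forecaster argued that positive charge on C9 should be stabilised by the methoxy oxygen.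

For the barrier, the forecaster reasoned that the low-lying acceptor orbital of the tetrazine should interact well with the electron-rich alkene. The withdrawing aryl group was thought to reduce the barrier further. The forecaster expected some cost as C8 and C11 pyramidalise. The forecaster also argued that contacts between the partners, held fairly well in the gas phase, would have to be given up and should add several units to the barrier.

Behind both energies and geometries stands a neural network potential, OrbMol v2. The potential imitates ωB97M-V with def2-TZVPD. A small network trained on similar steps at the potential's target DFT level corrected geometries and energies alike. For this step, gas-phase electronic energy is meant, measured from the complex of the two partners. The calculation arrives at a 22.7 kcal/mol barrier. The blind guess of 15.0 kcal/mol for the barrier turned out 7.7 kcal/mol too low. For the step as a whole there is a reaction energy that comes to -10.3 kcal/mol from one end of the path to the other. The barrier starts from a single conformer and arrangement of the partners, and a lower one may exist.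

Now the geometry and the bonding of the saddle point. GFN2-xTB gave charges and Wiberg bond orders. Around C8 the ring shows N3-C8 with a bond order of 1.19 in the transition structure and C8-N10 with a bond order of 1.17. Around C11 it shows C11-N4 with a bond order of 1.24 and C11-N7 with a bond order of 1.24. The nitrogen pairs carry N4-N3 with a bond order of 1.54 and N10-N7 with a bond order of 1.56. The alkene carbons have C2-C9 with a bond order of 1.43.

The question now turns to the carbon-carbon contacts. The computed geometry has C8-C2 at 2.00 Å at the saddle point. The forecast of 2.03 Å for C8-C2 ended up 0.03 Å too long. For the same pair of atoms the calculation records C8-C2 with a bond order of 0.41. The finished bond appears as C8-C2 at 1.55 Å at the path's product end.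

The carbon with the methoxy group and the carbon with the methyl group make up the other contact. Here the computed bonding comes to C11-C9 with a bond order of 0.25 in the transition state. The finished bond appears in the product structure as C11-C9 at 1.56 Å at the path's product end. For the length that the question asks about, the optimised structure has a C11-C9 length of 2.20 Å in the transition structure. The guess of 2.48 Å for C11-C9 turned out 0.28 Å too long.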